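The two molecules are `C1C[C:1]([CH:2]=[CH2:9])=[CH:6]C1` and `O=C[CH:7]=[CH2:5]`. In the first, C1 and C6 are joined by a double bond inside a five-membered carbon ring, and C1 also carries a vinyl group made of C2 and the methylene end C9. In the second, the aldehyde group sits on C7, and C7 is doubly bonded to the methylene end C5.

Which bonds must change to reach `O=C[C@H:7]1[C@H:6]2CCC[C:1]2=[CH:2][CH2:9][CH2:5]1`? Two new bonds are needed: C9-C5 forms between the two methylene ends, and C6-C7 forms between the ring carbon and the carbon next to the aldehyde group. C9-C2, C1-C6 and C5-C7 each drop to a single bond, while C2-C1 rises to a double bond. The product therefore holds a new six-membered ring that shares the atoms C1 and C6 with the five-membered one.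

What does the saddle point look like? In the optimised structure the reacting atoms form a ring of six atoms, the arrangement is endo, and the unsaturated aldehyde is s-cis. The geometry was found at B3LYP-D3(BJ)/def2-SVP in the gas phase.

How high is the barrier there, and what does the reaction give back? A convention comes beforehand: unless something else is named, an energy here is an electronic energy at B3LYP-D3(BJ)/def2-SVP in the gas phase, and a barrier is counted from the separated molecules. On these optimised structures the calculation gives a barrier of 6.9 kcal/mol in electronic energy above the separated molecules at B3LYP-D3(BJ)/def2-SVP in the gas phase. Beside it stands a reaction energy in electronic energy between the separate, relaxed molecules of the two sides at B3LYP-D3(BJ)/def2-SVP in the gas phase that comes to -41.4 kcal/mol.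

What remains when the dispersion term is left out? The single points then show a barrier of 17.3 kcal/mol in electronic energy above the separated molecules at B3LYP/def2-SVP//B3LYP-D3(BJ)/def2-SVP in the gas phase. Put as a shift, at B3LYP-D3(BJ)/def2-SVP, in electronic energy, the D3(BJ) dispersion term lowers the barrier, counted from the separated molecules, by 10.4 kcal/mol.

What does the other level with the same basis set and dispersion term say? For it, in electronic energy in the gas phase, the change from B3LYP-D3(BJ)/def2-SVP to PBE0-D3(BJ)/def2-SVP//B3LYP-D3(BJ)/def2-SVP lowers the barrier, counted from the separated molecules, by 1.7 kcal/mol.

The three remaining levels share one functional and differ in basis set. What does each give for this saddle point? With the first basis set the result is a barrier of 9.9 kcal/mol in electronic energy above the separated molecules at M06-2X/6-31G(d)//B3LYP-D3(BJ)/def2-SVP in the gas phase. Against the geometry's own level, in electronic energy in the gas phase, the change from B3LYP-D3(BJ)/def2-SVP to M06-2X/6-31G(d)//B3LYP-D3(BJ)/def2-SVP raises the barrier, counted from the separated molecules, by 3.0 kcal/mol.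

The next basis set leads to a barrier of 11.8 kcal/mol in electronic energy above the separated molecules at M06-2X/6-311+G(d,p)//B3LYP-D3(BJ)/def2-SVP in the gas phase. Here in electronic energy in the gas phase, the change from B3LYP-D3(BJ)/def2-SVP to M06-2X/6-311+G(d,p)//B3LYP-D3(BJ)/def2-SVP raises the barrier, counted from the separated molecules, by 4.9 kcal/mol.

And the last one? The single points yield a barrier of 13.5 kcal/mol in electronic energy above the separated molecules at M06-2X/def2-TZVP//B3LYP-D3(BJ)/def2-SVP in the gas phase. As for the shift, in electronic energy in the gas phase, the change from B3LYP-D3(BJ)/def2-SVP to M06-2X/def2-TZVP//B3LYP-D3(BJ)/def2-SVP raises the barrier, counted from the separated molecules, by 6.6 kcal/mol.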